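`C/[CH:6]=[CH:3]\[CH:4]=[CH2:9].O=C[CH:5]=[CH2:1]`

Six carbon atoms, C1, C5, C9, C4, C3 and C6, make up the ring of reacting atoms at the saddle point of this cycloaddition. Four of them belong to the diene `C/[CH:6]=[CH:3]\[CH:4]=[CH2:9]`, whose chain runs C9, C4, C3, C6 and carries a methyl group on C6. The other two belong to the dienophile `O=C[CH:5]=[CH2:1]`, where C5 bears the aldehyde group and C1 is the methylene end. Read from the drawn structures, two bonds form: C9-C5 closes at the unsubstituted end of the diene, and C6-C1 closes at the methyl-bearing end. Within the diene, C9-C4 drops to a single bond, C3-C6 drops to a single bond, and C4-C3 rises to a double bond. In the dienophile, C5-C1 drops to a single bond. The product is `C[C@H:6]1[CH:3]=[CH:4][CH2:9][C@@H:5](C=O)[CH2:1]1`, a cyclohexene with the methyl and aldehyde groups on C6 and C5. The located saddle point is the exo one, with the diene s-cis.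

The saddle point and the minima on both sides were optimised at B3LYP-D3(BJ)/def2-SVP; every other level treated below is a single point on those structures. Two questions are open for a reader who meets a barrier for this step in a paper. How high is the barrier at the level of the geometries? What do the other levels give for the same step?

A convention comes before the energies: unless something else is named, an energy here is an electronic energy at B3LYP-D3(BJ)/def2-SVP in the gas phase, and a barrier is counted from the separated molecules. For the approach of the two molecules the calculation finds a barrier of 15.0 kcal/mol in electronic energy above the separated molecules at B3LYP-D3(BJ)/def2-SVP in the gas phase. The product side is described by a reaction energy in electronic energy between the separate, relaxed molecules of the two sides at B3LYP-D3(BJ)/def2-SVP in the gas phase that comes to -43.4 kcal/mol.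

The second level keeps the basis set of the geometries and yields a barrier of 19.0 kcal/mol in electronic energy above the separated molecules at ωB97X-D/def2-SVP//B3LYP-D3(BJ)/def2-SVP in the gas phase. As for the shift, set against B3LYP-D3(BJ)/def2-SVP, ωB97X-D/def2-SVP//B3LYP-D3(BJ)/def2-SVP raises the barrier, counted from the separated molecules, by 4.1 kcal/mol, both in electronic energy in the gas phase. Its companion for the whole step is a reaction energy in electronic energy between the separate, relaxed molecules of the two sides at ωB97X-D/def2-SVP//B3LYP-D3(BJ)/def2-SVP in the gas phase that comes to -51.7 kcal/mol.

The third level has a barrier of 21.0 kcal/mol in electronic energy above the separated molecules at M06-2X/def2-TZVP//B3LYP-D3(BJ)/def2-SVP in the gas phase. For the product side this level provides a reaction energy in electronic energy between the separate, relaxed molecules of the two sides at M06-2X/def2-TZVP//B3LYP-D3(BJ)/def2-SVP in the gas phase that comes to -43.4 kcal/mol. On the barrier, set against B3LYP-D3(BJ)/def2-SVP, M06-2X/def2-TZVP//B3LYP-D3(BJ)/def2-SVP raises the barrier, counted from the separated molecules, by 6.0 kcal/mol, both in electronic energy in the gas phase.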